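Here is the problem as it is set. We take the reaction `C[OH:9].C=[C:5](C)[C:2](C)=O>>C=[C:5](C)[O:9]C.C[CH:2]=O`, in which methanol `CO` and the enone `C=C(C)C(C)=O` give the enol ether `C=C(C)OC` and the aldehyde `CC=O`. How high is the barrier, and what is the reaction energy? The energies are electronic energies at B3LYP-D3/TZVP in the gas phase, each side as the set optimised it, each molecule on its own: the energies and the saddle point come from the RGD1 data set, which assigned the saddle point to this reaction with a trained classifier and reports no path followed from it at a DFT level. Ours are the bond orders (Wiberg, IAO basis) and the IAO charges, at B3LYP-D3(BJ)/def2-SVP on the set's geometries.

We read the structures. In the reactants O9 carries H9, and C5 is bonded to the acyl carbon C2. In the products O9 sits on C5 and the former H9 sits on C2. So O9-H9 breaks and C2-C5 breaks, while O9-C5 forms and H9-C2 forms. The reacting atoms close a ring of four at the transition state, and nothing else in the drawing hands the hydrogen over.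

What would one expect from that alone? The forecaster reasoned that a strong bond between two trigonal carbons has to be cleaved, and that its conjugation would be lost with the departing acyl group. It reasoned that oxygen would have to attack a vinylic carbon that resists substitution. The forecaster expected little help from the reaction energy and therefore a very high barrier. The forecaster thought that the acyl group needs a push, so O9 should be substantially bonded to C5 at the saddle point. It reasoned that C2 would be a poor base until C2-C5 is largely broken, so the O9-H9 bond should be clearly stretched.

Now the height of the climb. The calculation finds a barrier above the separate reactants that comes to 89.3 kcal/mol. The blind forecast of 88.0 kcal/mol for the barrier was 1.3 kcal/mol too low, which counts as a hit. Between the two sides we have a 10.9 kcal/mol reaction energy. For the back reaction that leaves a 78.4 kcal/mol reverse barrier above the separate products.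

Next we ask what the four-membered ring looks like. The optimised saddle point has lengths of 1.68 Å for H9-C2 and 1.65 Å for O9-C5 and 1.07 Å for O9-H9 and 2.08 Å for C2-C5 at the transition state. On the carbon-oxygen contact: the forecast of 1.75 Å for O9-C5 was 0.10 Å too long, which counts as a hit. For the hydrogen on oxygen, the forecast of 1.25 Å for O9-H9 was 0.18 Å too long. How far has each heavy-atom bond come? O9-C5 stands at 60% of its change in bond order, and C2-C5 stands at 61% of its change in bond order.

Answer: a barrier of 89.3 kcal/mol above the separate reactants at B3LYP-D3/TZVP; a reaction energy of 10.9 kcal/mol at B3LYP-D3/TZVP.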